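Let us take this case from the side of someone who had only the drawings. What could the forecaster see? The reactant `C[CH2:9][CH2:8][O:4][NH:1][C:6](=O)O`, the two products `[H]/[N:1]=[O+:4]/[CH2-:8]` and `C[CH2:9][C:6](=O)O`, and the bonds that change. What was hidden? Every energy, every length and every bond order of the calculation.

Read the drawings yourself for a moment. In the reactant, C9 is bonded to C8, C8 to O4, O4 to N1, and N1 to C6, the carbon of the acid group. In the products, C8, O4 and N1 make up one small molecule with formal charges on O4 and C8, and C9 is bonded to C6 in the other. So C9-C6 forms, C8-C9 breaks, and N1-C6 breaks. At the saddle point the reacting atoms form a ring of five atoms.

How did the reasoning go from there? The forecaster reasoned that two single bonds are given up for one new one, and that the pi bonding in the small charged product would repay little of this. It thought that this product would be very high in energy. It pictured a saturated C9 reaching for C6 while still attached to C8, and it expected poor overlap in a cramped cyclic arrangement. The barrier should therefore stand well above the energy of the products, in the forecaster's view. The forecaster argued that the empty orbital on C6 and the lone pairs on N1 and O4 would help but would not remove the penalty. Because the products would lie so high, the forecaster expected a late transition state with both breaking bonds markedly stretched. It judged N1-C6 to be the weaker and more polar of the two, and it thought that this bond would be well advanced. The forecaster guessed the same stretched length for C8-C9, because it pictured the ethyl unit between C8 and C6.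

The RGD1 data set gives the saddle point and the energies: electronic energies at B3LYP-D3/TZVP in the gas phase, each side as the set optimised it, each molecule on its own. Ours, on the set's geometries, are the bond orders (Wiberg, IAO basis) and the IAO charges, at B3LYP-D3(BJ)/def2-SVP. The set assigned the saddle point to this reaction with a trained classifier, and it reports no path followed from it at a DFT level.

Where do the atoms stand at the saddle point? Take the bond between the two chain carbons: the optimised structure has C8-C9 at 2.31 Å at the transition state. The forecast of 2.20 Å for C8-C9 was 0.11 Å too short, which counts as a hit. And the bond from nitrogen to the acid carbon? Here the geometry shows N1-C6 at 1.54 Å. On this length, the forecast of 2.20 Å for N1-C6 was 0.66 Å too long. The new bond completes the picture, with C9-C6 at 1.88 Å and a C9-C6 bond order of 0.57.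

How high is all this? The products come first, with a reaction energy of 60.8 kcal/mol. For the back reaction the data set has a 35.7 kcal/mol reverse barrier above the separate products. In the forward direction the calculation finds a barrier of 96.4 kcal/mol above the reactant. The blind forecast of 95.0 kcal/mol for the barrier was 1.4 kcal/mol too low, which counts as a hit.

How far has each bond come? In shares of bond order, C8-C9 stands at 68% of its change in bond order at the transition state, and N1-C6 stands at 29% of its change in bond order. For the new bond, C9-C6 stands at 59% of its change in bond order. Over all of them, the three forming and breaking bonds have made 52% of their change in bond order on average. As to the look of the saddle point, the blind forecast that the transition state would be late does not hold: this is a central transition state.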